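A: Begin with `N/N=C(\O)CC(N)=O`, or with labels `N/[N:8]=[C:7](\[OH:3])[CH2:6][C:2](N)=O`. N8 bears an amino group and is double-bonded to C7. C7 carries the hydroxyl oxygen O3 and the methylene carbon C6. C6 is bonded to C2, the carbonyl carbon of a primary amide. For the opening step, in step 1 N8-C2 forms and C2-C6 breaks.

B: The whole amide unit, carbonyl oxygen and amino group included, changes hands from a carbon to a nitrogen. Which atoms are involved at the saddle point?

A: C2, C6, C7 and N8; the reacting atoms form a ring of four atoms. C6 and N8 are both neighbours of C7, and C2 is the fourth corner.

B: How long are the two sides of that ring that touch C2?

A: The optimised saddle point has lengths of 1.61 Å for N8-C2 and 2.01 Å for C2-C6 at the saddle point of step 1.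

B: A carbon-nitrogen length and a carbon-carbon length are awkward to set side by side. What do the bond orders say?

A: A word on terms: by bond order is meant the Wiberg bond order in the IAO basis, by charge the IAO charge, at B3LYP-D3(BJ)/def2-SVP on the data set's geometries. On that scale the calculation finds a bond order of 0.68 for N8-C2 at the saddle point of step 1 and a bond order of 0.49 for C2-C6.

B: The other two sides of the ring change in the drawings too. Between the two drawings N8-C7 drops to a single bond and C7-C6 rises to a double bond. Where do they stand?

A: These two show a bond order of 1.14 for C7-C6 and a bond order of 1.48 for N8-C7.

B: And the molecule that this gives?

A: It is `C=C(O)N(N)C(N)=O`, with labels `N[N:8]([C:2](N)=O)[C:7]([OH:3])=[CH2:6]`. N8 has three substituents: its amino group, C2 and C7. C2 holds a nitrogen on either side of its carbonyl oxygen. C7 carries the hydroxyl oxygen O3 and is double-bonded to C6, which is a terminal methylene group. Neither drawing holds a ring.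

B: Before you carry labels into the next step, say what they are worth.

A: Gladly. Labels run through the whole chain; which of several like atoms carries a label into the next step is our convention and no finding. Now the next change: in step 2 C2-O3 forms and N8-C2 and C7-O3 break.

B: Read it off the drawing for me.

A: O3 is bonded to C7, C7 to N8, and N8 to C2. The reacting atoms form a ring of four atoms: C2, O3, C7 and N8. The hydroxyl group changes hands from C7 to C2, and O3 bears its hydrogen in both drawings of this step.

B: Three sides of the ring are made or broken. How long is each at the saddle point?

A: The optimised geometry shows lengths of 1.63 Å for C2-O3 and 1.92 Å for N8-C2 and 1.78 Å for C7-O3 at the saddle point of step 2.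

B: And their bond orders?

A: Computed there are a bond order of 0.60 for C2-O3, a bond order of 0.39 for N8-C2 and a bond order of 0.48 for C7-O3.

B: There is a fourth side. Between this step's two drawings N8-C7 rises to a double bond.

A: For it the calculation has a bond order of 1.44 for N8-C7.

B: Then the last side.

A: Two molecules, `NC(=O)O` and `C=C=NN`. In `N[C:2](=O)[OH:3]`, carbamic acid, C2 carries an amino group, a carbonyl oxygen and the hydroxyl oxygen O3. In `N[N:8]=[C:7]=[CH2:6]`, C7 is double-bonded to C6 on one side and to N8 on the other, and N8 bears an amino group. From the first structure to the last, by the labels: C2-O3 is there at the end and was not at the start; C2-C6 and C7-O3 were there at the start and are not at the end; N8-C2 forms and breaks again on the way.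

B: One thing is open to me. Is a ring of four the only shape in which these atoms can trade partners?

A: The calculation holds these two saddle points and is silent on that question.

B: Then the energies; on what footing do they stand?

A: The footing comes before any number. At B3LYP-D3/TZVP in the gas phase, all energies are electronic energies, without zero-point or thermal corrections; a barrier counts from the side before its step, each molecule optimised on its own. The energies are the RGD1 data set's own, at B3LYP-D3/TZVP; the set tied each saddle point to its reaction by a trained classifier and reports no path followed from any of them at a DFT level; bond orders and charges are ours, at B3LYP-D3(BJ)/def2-SVP on its geometries. Each step is an entry of its own in the data set; we have joined them: one entry's product is the next entry's reactant, and its energies in the two entries agree within 0.05 kcal/mol. Whether a molecule would take this road, the numbers do not say. Step by step, in kcal/mol from the starting molecule, a minus sign for below: barrier 58.7, saddle point 58.7, product 6.7; barrier 78.7, saddle point 85.4, products 39.4.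

B: Two measures of height, then.

A: The largest barrier is step 2's, 78.7 kcal/mol; the largest rise, 85.4 kcal/mol, runs from the starting molecule to step 2's saddle point; both end at that saddle point: judged by electronic energy, no step of this chain is called the slowest.

B: Spell out how the second saddle point gets its height.

A: The product of step 1 lies 6.7 kcal/mol above the starting molecule; step 2's barrier is 78.7 kcal/mol; so its saddle point lies 85.4 kcal/mol above the starting molecule.

B: Next, the rise.

A: The largest rise from a point of this chain to a later saddle point is 85.4 kcal/mol, from the starting molecule to the saddle point of step 2.

B: Next, the two products.

A: The end of this chain lies 39.4 kcal/mol above the starting molecule.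

B: The top.

A: The saddle point of step 2, 85.4 kcal/mol above the starting molecule, is the highest point of this chain.

B: What is left is the view in both directions.

A: Seen from `C=C(O)N(N)C(N)=O`: from the product of step 1 it is 52.0 kcal/mol back over step 1's saddle point and 78.7 kcal/mol on over step 2's: the way back is the lower one.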